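`c1cc([C:8](=[O:6])[CH2:9][SiH3:1])ccn1`

The question: in the reaction below, which bonds change, where on the path does the transition state lie, and how high is it?

In the reactant the silyl group sits on the methylene carbon C9, and C9 is bonded to the carbonyl carbon C8. C8 carries the carbonyl oxygen O6 and, as its third neighbour, a pyridine ring. The ring is six-membered and is joined through the carbon opposite its nitrogen.

The reaction as drawn is `c1cc([C:8](=[O:6])[CH2:9][SiH3:1])ccn1>>c1cc([C:8]([O:6][SiH3:1])=[CH2:9])ccn1`. The step drawn here, read from left to right, is a 1,3-shift of a silyl group from carbon to oxygen.

Two bonds at silicon are in play: Si1-C9 breaks and Si1-O6 forms. C8-O6 drops to a single bond and C9-C8 rises to a double bond. The old and the new partner of Si1 are both neighbours of C8, so the chain C9, C8, O6 stays connected on both sides. Si1 keeps its three hydrogens, C9 keeps its two, and the ring stays as drawn. No atom leaves the molecule and none enters, so reactant and product are isomers. The product holds a silicon-oxygen bond in place of a silicon-carbon bond, and a carbon-carbon double bond in place of a carbon-oxygen double bond.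

Throughout, the setting, unless another is named: electronic energy, B3LYP-D3(BJ)/def2-SVP, the gas phase, with a barrier measured from the minimum at the reactant end of the path. The bond orders are of Wiberg's kind, in the IAO basis. Along the path the bonds change in one stage.

The atoms to watch on this path are Si1, O6 and C9. 3% into the stretch of the path in which the bonds change, the electronic energy at B3LYP-D3(BJ)/def2-SVP in the gas phase stands at 7.8 kcal/mol above the minimum at the reactant end of the path; Si1-O6 is 2.51 Å long (bond order 0.07), Si1-C9 is 1.93 Å long (0.86).

Where does the transition state lie? The transition state is reached at 62% of the stretch of the path in which the bonds change. The two bonds to read there are Si1-O6 and Si1-C9. 62% into the stretch of the path in which the bonds change, the electronic energy at B3LYP-D3(BJ)/def2-SVP in the gas phase stands at 31.1 kcal/mol above the minimum at the reactant end of the path; Si1-O6 is 1.93 Å long (bond order 0.44), Si1-C9 is 2.25 Å long (0.42).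

How high does the path stand at this point? The calculation puts the climb at a barrier of 31.1 kcal/mol above the minimum at the reactant end of the path, in electronic energy at B3LYP-D3(BJ)/def2-SVP in the gas phase. Beside it stands a barrier of 27.2 kcal/mol above the minimum at the reactant end of the path, in electronic energy at ωB97M-V/def2-TZVP//B3LYP-D3(BJ)/def2-SVP in the gas phase.

Is the transition state early, central or late? Early or late is judged here by the bond orders: on average the two forming and breaking bonds have come 55% of their way at the transition state (early under 40%, late over 60%), which makes it central; the place on the way, in per cent of the stretch, is a second measure.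

Near the close of the stretch the bonds to read are once more Si1-O6 and Si1-C9. 98% into the stretch of the path in which the bonds change, the electronic energy at B3LYP-D3(BJ)/def2-SVP in the gas phase stands at 10.3 kcal/mol above the minimum at the reactant end of the path; Si1-O6 is 1.74 Å long (bond order 0.73), Si1-C9 is 2.64 Å long (0.05).

From the point at 98% of that stretch the energy has 16.4 kcal/mol yet to fall to the minimum at the product end of the path. The step has a reaction energy of -6.1 kcal/mol between the minima at the two ends of the path, in electronic energy at B3LYP-D3(BJ)/def2-SVP in the gas phase.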